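The ring of atoms in which the bonds change has five members at the saddle point, and they come from this reaction: `[N-:7]=[N+:4]=[O:2].CC(=O)O[C:9]1=[CH:8]CCCC1>>CC(=O)O[C@:9]12CCCC[C@H:8]1[N:7]=[N:4][O:2]2`. One partner is the three-atom chain `[N-:7]=[N+:4]=[O:2]`, with N7 at one end, O2 at the other and N4 in the centre; N7 is drawn with the negative charge and N4 with the positive one. The other partner is the enol acetate `CC(=O)O[C:9]1=[CH:8]CCCC1`, a six-membered carbocycle whose ring double bond is C9-C8. C9 carries the acetate oxygen and C8 carries a hydrogen, so the two ends of that double bond differ, and the chain can add across it in two senses. Which end of the chain goes to which carbon? The drawn product answers that: `CC(=O)O[C@:9]12CCCC[C@H:8]1[N:7]=[N:4][O:2]2`. O2 is bonded to C9 and N7 to C8, so C9 holds two oxygens, the acetate oxygen and O2, while C8 holds N7 and its hydrogen. Two bonds form in this step, O2-C9 and N7-C8. C9-C8 drops to a single bond, and O2-N4 drops to a single bond as well. N7-N4 is drawn double on both sides of the arrow. The six-membered carbocycle stays, now sharing C9-C8 with a new ring that runs C9, O2, N4, N7, C8, and both of those shared carbons are drawn as stereocentres. The product carries no formal charges. This is a cycloaddition of a three-atom chain across a double bond, and the question left for the calculation is what it costs to reach the saddle point.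

Energies are electronic, at B3LYP-D3(BJ)/def2-SVP; the barrier is counted from the complex of the two partners; each number in a solvent rests on single points at the gas-phase geometries and is set against the gas phase; 0.5 kcal/mol or less counts as about the same. The calculation finds for this cycloaddition a barrier of 30.5 kcal/mol in the gas phase. The acetate group keeps its own bonds as drawn on both sides of the arrow. With the conductor-like model, acetonitrile lowers the barrier by 1.3 kcal/mol; toluene lowers it by 0.6 kcal/mol. With SMD, acetonitrile lowers the barrier by 1.9 kcal/mol; toluene lowers it by 0.8 kcal/mol. For acetonitrile SMD leaves the barrier 0.6 kcal/mol below the conductor-like model's, the larger of the two gaps between the models. By charge is meant the IAO charge. The labelled atoms are O2, N4 and N7 of the chain and C8 and C9 of the carbocycle, and at them O2-C9 and N7-C8 form, O2-N4 and C9-C8 drop to single bonds, and N7-N4 is drawn double on both sides. At the transition state the labelled atoms bear 0.16 e less charge, signs aside, than at the reactant end of the path. Of every 100 steps computed alike whose labelled atoms bear over 0.10 e less charge, signs aside, at the transition state, acetonitrile in the conductor-like model lowers the barrier in 31, leaves it about the same in 36 and raises it in 33: this step is one of the 31 with the lower barrier; in SMD acetonitrile lowers this step's barrier.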